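What can be read off the drawing before any energy is asked for? In `Clc1ccccc1[C@@H:4]([CH:9]=[CH2:7])[O:1][C:6]#[N:3]` the carbon C4 carries three groups: the chlorophenyl ring, the vinyl group made of C9 and C7, and the oxygen O1 of a cyanate group. To reach `Clc1ccccc1/[CH:4]=[CH:9]/[CH2:7][N:3]=[C:6]=[O:1]`, O1-C4 breaks and N3-C7 forms. C4-C9 rises to a double bond, now next to the ring, and C9-C7 drops to a single bond, while O1-C6 rises to a double bond and C6-N3 drops from a triple to a double bond. At the transition state the reacting atoms form a ring of six atoms.

How high should the climb be? The forecaster reasoned that the bond from oxygen to the benzylic carbon would loosen easily. It reasoned that positive charge building on C4 would be steadied by the aryl ring, and that the chloro substituent would temper this only slightly. The barrier was therefore expected to lie below that of an all-carbon shift of the same kind. The forecaster thought the change from cyanate to isocyanate would release much energy, and that conjugation of the new alkene with the ring would add to it.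

A barrier means nothing until its convention is fixed: barriers are counted from the reactant at its lowest located minimum; unless something else is named they are given in electronic energy, in the gas phase, at ωB97M-V/def2-TZVP//B3LYP-D3(BJ)/def2-SVP. With that settled, the saddle point stands as a 15.9 kcal/mol barrier in electronic energy above the reactant at its lowest located minimum at ωB97M-V/def2-TZVP//B3LYP-D3(BJ)/def2-SVP in the gas phase. The blind forecast of 23.0 kcal/mol for the barrier in electronic energy above the reactant at its lowest located minimum at ωB97M-V/def2-TZVP//B3LYP-D3(BJ)/def2-SVP in the gas phase lies 7.1 kcal/mol over the calculated value. On the energy between the two sides, the blind forecast of -26.0 kcal/mol for the reaction energy in electronic energy between the separate, relaxed molecules of the two sides at ωB97M-V/def2-TZVP//B3LYP-D3(BJ)/def2-SVP in the gas phase lies 1.9 kcal/mol over the calculated value and counts as a hit.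

Which kind of energy is wanted? Zero-point energy is the vibrational energy that a molecule keeps even in its lowest state. Including it leaves a 14.9 kcal/mol barrier in electronic energy with zero-point energy above the reactant at its lowest located minimum at ωB97M-V/def2-TZVP//B3LYP-D3(BJ)/def2-SVP in the gas phase. The thermal terms come next, with a 14.6 kcal/mol barrier in enthalpy above the reactant at its lowest located minimum at ωB97M-V/def2-TZVP//B3LYP-D3(BJ)/def2-SVP in the gas phase. With entropy counted the calculation finds a 15.3 kcal/mol barrier in free energy (harmonic, 1 atm) above the reactant at its lowest located minimum at ωB97M-V/def2-TZVP//B3LYP-D3(BJ)/def2-SVP in the gas phase. Treating the low modes differently yields a 15.2 kcal/mol barrier in free energy (low modes after Grimme, 1 atm) above the reactant at its lowest located minimum at ωB97M-V/def2-TZVP//B3LYP-D3(BJ)/def2-SVP in the gas phase.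

What does the choice of level do on fixed geometries? Here keeping the structures of the saddle point and of the minima on both sides as B3LYP-D3(BJ)/def2-SVP gave them, the barrier in electronic energy above the reactant at its lowest located minimum in the gas phase is 10.4 kcal/mol at B3LYP-D3(BJ)/def2-SVP, 7.8 kcal/mol at B3LYP-D3(BJ)/def2-TZVP, 14.0 kcal/mol at PBE0-D3(BJ)/def2-SVP, 14.8 kcal/mol at ωB97X-D/def2-TZVP and 15.9 kcal/mol at ωB97M-V/def2-TZVP.

And the medium? For toluene, going from the gas phase to the SMD (solvation model based on density) continuum model of toluene at B3LYP-D3(BJ)/def2-SVP, in electronic energy, lowers the barrier, counted from the reactant at its lowest located minimum, by 2.2 kcal/mol. For acetonitrile, going from the gas phase to the SMD (solvation model based on density) continuum model of acetonitrile at B3LYP-D3(BJ)/def2-SVP, in electronic energy, lowers the barrier, counted from the reactant at its lowest located minimum, by 4.1 kcal/mol.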